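The forecaster pictured a ring of six reacting atoms in which the dihydrogen molecule would hand one hydrogen to each side of the substrate. It reasoned that six electrons would be shared out around that ring. The reaction as drawn is `[H]/[N:2]=[CH:4]/[C:7]1(C)O[CH:9]1O.[H][H]>>C/[C:7](O[CH2:9]O)=[CH:4]\[NH2:2]`.

What do the structures themselves show? The reactant `[H]/[N:2]=[CH:4]/[C:7]1(C)O[CH:9]1O` carries an imine group on C7, and C7 and C9 belong to a three-membered ring with one oxygen atom. C9 also bears a hydroxyl group. The second reactant is `[H][H]`. In the product `C/[C:7](O[CH2:9]O)=[CH:4]\[NH2:2]` the three-membered ring is gone.

Which bonds change between the two pictures? Ha-Hb breaks and C9-C7 breaks. N2-Ha forms and C9-Hb forms. N2-C4 drops to a single bond, and C7-C4 rises to a double bond.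

What did the forecaster make of the barrier? The forecaster thought that opening the small ring would release energy and would help the barrier somewhat. It reasoned that the product would be stabilised by conjugation of the nitrogen with the new double bond. Against this, the forecaster judged that cleaving the bond between the two hydrogen atoms with no metal or acid to assist should be costly. It expected these helps to trim that cost and expected them to leave much of it standing.

What did it picture for the geometry? The forecaster expected the bond between Ha and Hb to be clearly stretched but far from broken. It expected the new bond from C9 to Hb to remain long. The forecaster weighed an energy release against a high intrinsic cost and concluded that the transition state should be central.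

How long are the four forming and breaking bonds at the saddle point? The calculation gives C9-Hb at 1.58 Å and N2-Ha at 1.23 Å and Ha-Hb at 1.09 Å and C9-C7 at 1.73 Å at the transition state.

How far has each bond changed there? A word on terms comes in here: by bond order is meant the Wiberg bond order in the IAO basis, by charge the IAO charge, at B3LYP-D3(BJ)/def2-SVP on the data set's geometries. On the two bonds to Ha: Ha-Hb stands at 65% of its change in bond order at the transition state, and N2-Ha stands at 61% of its change in bond order. On the two bonds to C9: C9-Hb stands at 42% of its change in bond order, and C9-C7 stands at 42% of its change in bond order. Over the set, the four forming and breaking bonds have made 53% of their change in bond order on average. The calculation also gives a synchronicity of 0.87 at the transition state.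

What of the two bonds that only shift in order? The calculation gives a bond order of 1.41 for N2-C4 at the transition state and a bond order of 1.30 for C7-C4.

Where does the charge sit on the two hydrogen atoms? The calculation finds Ha with a charge of 0.14 e and Hb with a charge of -0.08 e.

How high is the barrier? For the energies, the level is B3LYP-D3/TZVP in the gas phase and the energies are given in electronic energy, unless something else is named; a barrier is counted from the separate reactants, each as the data set optimised it on its own. Bond orders and charges are ours, at B3LYP-D3(BJ)/def2-SVP on the geometries of the RGD1 data set; the energies are that set's own, at B3LYP-D3/TZVP; the set assigned the saddle point to this reaction with a trained classifier, and it reports no path followed from it at a DFT level. The calculation gives a barrier in electronic energy at B3LYP-D3/TZVP in the gas phase (above the separate reactants, each as the data set optimised it on its own) that comes to 61.1 kcal/mol. For the two sides it gives a -30.5 kcal/mol reaction energy in electronic energy at B3LYP-D3/TZVP in the gas phase (between the molecules of the two sides, each as the data set optimised it on its own). For the way back it gives a reverse barrier of 91.5 kcal/mol in electronic energy at B3LYP-D3/TZVP in the gas phase (above the product as the data set optimised it on its own).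

What became of the forecast, item by item? On the barrier: the blind forecast of 48.0 kcal/mol for the barrier in electronic energy at B3LYP-D3/TZVP in the gas phase (above the separate reactants, each as the data set optimised it on its own) came out 13.1 kcal/mol too low. On the bond between the two hydrogen atoms: the blind forecast of 1.05 Å for Ha-Hb at the transition state came out 0.04 Å too short, which counts as a hit. On the new bond at C9: the forecast of 1.50 Å for C9-Hb came out 0.08 Å too short, which counts as a hit. On the position of the saddle point: the blind forecast that the transition state would be central holds: the saddle point is central.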